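`C[CH:1]([C:5]#N)[C:7](O)(O)[OH:6]`

At the saddle point the reacting atoms C1, C5, O6 and C7 form a ring of four atoms, and every bond that changes lies in that ring. The reactant `C[CH:1]([C:5]#N)[C:7](O)(O)[OH:6]` carries on C1 a methyl group, a hydrogen, the cyano carbon C5 and the carbon C7, and C7 holds three hydroxyl groups, one of them with the oxygen O6. C5 and O6 are thus both one bond away from the C7-C1 bond, on its two ends. In the step the hydroxyl oxygen passes to the cyano carbon: O6-C5 forms, C1-C5 breaks and C7-O6 breaks. What remains of the carbon chain is `C[CH:1]=[C:7](O)O`, in which C7-C1 rises to a double bond, and the departing fragment is `N#[C:5][OH:6]`.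

The saddle point and the minima on both sides of it were optimised at B3LYP-D3(BJ)/def2-SVP; each other level enters as a single point on those geometries. How high is the barrier of such an exchange across four atoms, and by how much does the number differ between the levels? The convention comes before any number: barriers are counted from the minimum at the reactant end of the path; unless something else is named they are given in electronic energy, in the gas phase, at B3LYP-D3(BJ)/def2-SVP.

The shifts are taken in the order of the levels' names. With the basis set kept, going from B3LYP-D3(BJ)/def2-SVP to B3LYP/def2-SVP//B3LYP-D3(BJ)/def2-SVP, in electronic energy in the gas phase, moves the barrier, counted from the minimum at the reactant end of the path, by 0.7 kcal/mol, which counts as about the same. With a new functional and a new basis set, going from B3LYP-D3(BJ)/def2-SVP to M06-2X/def2-TZVP//B3LYP-D3(BJ)/def2-SVP, in electronic energy in the gas phase, raises the barrier, counted from the minimum at the reactant end of the path, by 6.6 kcal/mol. For the remaining level, going from B3LYP-D3(BJ)/def2-SVP to ωB97M-V/def2-TZVP//B3LYP-D3(BJ)/def2-SVP, in electronic energy in the gas phase, raises the barrier, counted from the minimum at the reactant end of the path, by 2.9 kcal/mol.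

The barriers themselves come in the same order: on the geometries optimised at B3LYP-D3(BJ)/def2-SVP, the saddle point's and those of the minima on both sides, the barrier in electronic energy above the minimum at the reactant end of the path in the gas phase comes to 66.9 kcal/mol at B3LYP-D3(BJ)/def2-SVP, 67.6 kcal/mol at B3LYP/def2-SVP, 73.5 kcal/mol at M06-2X/def2-TZVP and 69.8 kcal/mol at ωB97M-V/def2-TZVP.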